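`Fc1ccccc1[C:3]#[N+:7][CH-:8][C:4](C(F)(F)F)=[CH2:1]`

C3-C1 is the bond I have to make, and the reaction as drawn is `Fc1ccccc1[C:3]#[N+:7][CH-:8][C:4](C(F)(F)F)=[CH2:1]>>Fc1ccccc1[C:3]1=[N:7][CH:8]=[C:4](C(F)(F)F)[CH2:1]1`. No bond breaks as drawn. C8-C4 rises to a double bond. C4-C1 drops to a single bond. C3-N7 is drawn triple on the left and double on the right.

As drawn, from left to right, this step is a 1,5-electrocyclisation of a C-vinyl nitrile ylide.

I read along the chain: C3, N7, C8, C4, C1. C3 and C1 are its two ends. C3 carries the fluorophenyl ring, C4 carries the trifluoromethyl group, and C1 is a methylene end. N7 has the formal plus charge and C8 the formal minus charge. The product is drawn with no formal charges, and it has a five-membered ring.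

Three things are open. How high is the saddle point between these two structures? From which minimum do I count it? What happens to the number when I keep the geometries and change the level of theory? I take them one at a time.

Now I need an energy. What follows is electronic energy at ωB97M-V/def2-TZVP on geometries from B3LYP-D3(BJ)/def2-SVP in the gas phase, with each barrier counted from the reactant at its lowest located minimum, wherever nothing else is named. The step carries an 8.6 kcal/mol barrier at ωB97M-V/def2-TZVP//B3LYP-D3(BJ)/def2-SVP in the gas phase, in electronic energy, above the reactant at its lowest located minimum.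

Next, the starting point. The minimum at the reactant end of the path is a starting point of its own. From that minimum, the step carries a 10.1 kcal/mol barrier at ωB97M-V/def2-TZVP//B3LYP-D3(BJ)/def2-SVP in the gas phase, in electronic energy, above the minimum at the reactant end of the path.

Now the levels, all on the same geometries. One set of structures, the saddle point and the minima on both sides as optimised at B3LYP-D3(BJ)/def2-SVP, gives a barrier in electronic energy above the reactant at its lowest located minimum in the gas phase of 12.6 kcal/mol at B3LYP-D3(BJ)/def2-SVP, 12.1 kcal/mol at B3LYP/6-31G(d), 10.8 kcal/mol at B3LYP-D3(BJ)/def2-TZVP, 12.0 kcal/mol at M06-2X/6-31G(d) and 8.6 kcal/mol at ωB97M-V/def2-TZVP.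

I go through them in pairs, each against the level of the geometries. Set against B3LYP-D3(BJ)/def2-SVP, B3LYP/6-31G(d)//B3LYP-D3(BJ)/def2-SVP moves the barrier, counted from the reactant at its lowest located minimum, by 0.5 kcal/mol: the two values count as about the same; both barriers are in electronic energy in the gas phase.

On to the next pair. Set against B3LYP-D3(BJ)/def2-SVP, B3LYP-D3(BJ)/def2-TZVP//B3LYP-D3(BJ)/def2-SVP lowers the barrier, counted from the reactant at its lowest located minimum, by 1.8 kcal/mol; both barriers are in electronic energy in the gas phase.

One pair remains. Set against B3LYP-D3(BJ)/def2-SVP, M06-2X/6-31G(d)//B3LYP-D3(BJ)/def2-SVP moves the barrier, counted from the reactant at its lowest located minimum, by 0.6 kcal/mol: the two values count as about the same; both barriers are in electronic energy in the gas phase.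

Where does the step lead? The step has a -48.6 kcal/mol reaction energy at ωB97M-V/def2-TZVP//B3LYP-D3(BJ)/def2-SVP in the gas phase, in electronic energy, between the minima at the two ends of the path. It also has a -40.7 kcal/mol reaction energy at B3LYP-D3(BJ)/def2-SVP in the gas phase, in electronic energy, between the minima at the two ends of the path.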